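Student: When people quote "the barrier" of a ring closure like this one, which number do they mean?

Tutor: Let us begin with the structures, because the question only makes sense for a definite step. As drawn, the step is `C[N+:4]([C-:7](Cl)[CH:5]=[CH2:1])=[CH2:3]>>C[N:4]1[C:7](Cl)=[CH:5][CH2:1][CH2:3]1`. N4 carries the formal positive charge, a methyl group and a double bond to the methylene end C3. Its other neighbour, C7, carries the formal negative charge, a chlorine and a vinyl group built from C5 and C1, with C1 as the methylene end. So each of the two carbons that must meet, C3 and C1, has only hydrogens besides its one heavy neighbour. On the right, C1-C3 is the new bond. The ring contains N4, C7, C5, C1 and C3, five atoms in all, and the chlorine and the methyl group stay where they were. C7-C5 rises to a double bond, while N4-C3 and C5-C1 each drop to a single bond.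

As drawn, from left to right, this step is a 1,5-electrocyclisation of a C-vinyl azomethine ylide.

That leaves three questions. How high is the saddle point on the way to the ring? From which point on the energy surface is that height counted? How far does the number move when another method supplies the energies?

We need a convention for the height: barriers are counted from the reactant at its lowest located minimum; unless something else is named they are given in electronic energy, in the gas phase, at ωB97M-V/def2-TZVP//B3LYP-D3(BJ)/def2-SVP. On that count, the step has a barrier of 10.2 kcal/mol in electronic energy above the reactant at its lowest located minimum at ωB97M-V/def2-TZVP//B3LYP-D3(BJ)/def2-SVP in the gas phase.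

Now the starting point. The minimum at the reactant end of the path is a zero of its own. Counted from there, the same saddle point has a barrier of 6.8 kcal/mol in electronic energy above the minimum at the reactant end of the path at ωB97M-V/def2-TZVP//B3LYP-D3(BJ)/def2-SVP in the gas phase. Both numbers describe one saddle point, and each is correct once its zero is named.

Next comes the level of theory, where the structures stay put and only the source of the energies changes. With the saddle point and the minima on both sides kept as optimised at B3LYP-D3(BJ)/def2-SVP, the barrier in electronic energy above the reactant at its lowest located minimum in the gas phase comes to 12.1 kcal/mol at B3LYP-D3(BJ)/def2-SVP, 10.6 kcal/mol at M06-2X/6-31G(d), 11.8 kcal/mol at PBE0-D3(BJ)/def2-TZVP and 10.2 kcal/mol at ωB97M-V/def2-TZVP. Take the shifts one at a time. For the first comparison, going from B3LYP-D3(BJ)/def2-SVP to M06-2X/6-31G(d)//B3LYP-D3(BJ)/def2-SVP, in electronic energy in the gas phase, lowers the barrier, counted from the reactant at its lowest located minimum, by 1.5 kcal/mol. For the second, going from B3LYP-D3(BJ)/def2-SVP to PBE0-D3(BJ)/def2-TZVP//B3LYP-D3(BJ)/def2-SVP, in electronic energy in the gas phase, moves the barrier, counted from the reactant at its lowest located minimum, by 0.3 kcal/mol, which counts as about the same.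

Where does the step lead? It ends at the closed ring `CN1CCC=C1Cl`. The closure has a -41.6 kcal/mol reaction energy in electronic energy between the minima at the two ends of the path at B3LYP-D3(BJ)/def2-SVP in the gas phase. The step shows a -48.8 kcal/mol reaction energy in electronic energy between the minima at the two ends of the path at ωB97M-V/def2-TZVP//B3LYP-D3(BJ)/def2-SVP in the gas phase.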